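`C[C:8]#[N+:7][S-:2].CC[CH:5]=[C:4](C)C>>CC[C@@H:5]1[S:2][N:7]=[C:8](C)[C:4]1(C)C`

`C[C:8]#[N+:7][S-:2].C[C:4](C)=[CH:5]C=O>>C[C:8]1=[N:7][S:2][C@H:5](C=O)[C:4]1(C)C`

The two reactions drawn here belong to one class: read from left to right, each is a 1,3-dipolar cycloaddition of a nitrile sulfide to an alkene.

The single change between the two structures is the group on C5: the ethyl member carries an ethyl group there, the formyl member a formyl group. The ethyl group is joined to C5 through its methylene carbon, the formyl group through its carbonyl carbon. In both members C5 also bears one hydrogen and is doubly bonded to C4, which bears two methyl groups. The partner of this alkene is one and the same molecule in both reactions: a nitrile sulfide, the chain C8, N7, S2 with a methyl group on C8, drawn with a triple bond between C8 and N7, a positive charge on N7 and a negative charge on S2. Two bonds form, C8-C4 and S2-C5, and no bond breaks. C8-N7 drops to a double bond, and C4-C5 drops to a single bond. The changed group therefore sits directly on an atom that gains a bond. Each product is a five-membered ring of one sulfur, one nitrogen and three carbons. The ring runs C5, S2, N7, C8, C4, and the ethyl or formyl group stands outside it on C5, drawn in one configuration.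

All barriers here come from one level, B3LYP-D3(BJ)/def2-SVP, in the gas phase; one set of geometries, from B3LYP-D3(BJ)/def2-SVP, serves both kinds of energy, and the harmonic frequencies come from there too; which barrier is the lower is said only for gaps over 1.0 kcal/mol; the zero of both barriers is the separated molecules; for the free energies every molecule counts as an ideal gas at 1 atm and 298.15 K; at the saddle point the two molecules move as one: of two molecules' translation and rotation only one molecule's is left, and the free energy counts that loss where the electronic energy does not. In electronic energy the calculation gives 7.9 kcal/mol for the ethyl member and 5.8 kcal/mol for the formyl member; the formyl member's is the lower by 2.1 kcal/mol. For the ethyl member the barrier in free energy is 21.3 kcal/mol, for the formyl member it is 19.4 kcal/mol; the formyl member's is the lower by 1.9 kcal/mol. Going from electronic energy to free energy, the barrier of the ethyl member moves by +13.4 kcal/mol, that of the formyl member by +13.6 kcal/mol; the formyl member's barrier less the ethyl member's makes a gap of -2.1 kcal/mol before the change and of -1.9 kcal/mol after, a move of 0.2 kcal/mol. With 522 pairs of 364 reactions of this class counted, 13.0 kcal/mol is the median size of a barrier's move and 0.5 kcal/mol that of a gap's; eight of ten gaps move by 1.0 kcal/mol or less; counted over the 284 pairs whose gap is called in electronic energy: the same order in free energy in 229, the other order in 1, too close to call in 54; this pair is one of those counted. If a further pair of this class is in question, the gap in free energy is estimated as the gap in electronic energy, plus or minus 1.0 kcal/mol in eight cases of ten; a single barrier is another matter: its median move, 13.0 kcal/mol, is at least twice the gap's, 0.5 kcal/mol; the 1.0 kcal/mol comes from the spread of the gaps' moves and holds nothing of the error of the harmonic treatment. With 0.2 kcal/mol, the move of this pair's gap lies within the 1.0 kcal/mol that eight of ten keep; and the order stands: the lower barrier is the formyl member's in electronic energy and in free energy.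

How often such an estimate holds was counted on some computed cases of the class; for further cases it may hold less often.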